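As drawn, the reaction is `Cc1cc2c(cc1C(=O)N=C(N)N)S(=O)(=O)C(C)(C)[C@]2(C)[OH:5].CC(C)[C:4](=O)[n+:8]1ccc(N2CCCC2)cc1.CC(C)C(=O)[O-:3]>>Cc1cc2c(cc1C(=O)N=C(N)N)S(=O)(=O)C(C)(C)[C@]2(C)[O:5][C:4](=O)C(C)C.CC(C)C(=O)[OH:3].c1c[n:8]ccc1N1CCCC1`. The substrate carries a five-membered ring that holds a sulfonyl group and is fused to a benzene ring. O5 is bonded to a ring carbon that also bears a methyl group, and H5 is bonded to O5. The neighbouring ring carbon bears two methyl groups. In the isobutyryl pyrrolidinopyridinium, the carbonyl carbon C4 is bonded to N8, the positively charged ring nitrogen. A pyrrolidine ring stands on the pyridine ring opposite N8. The isobutyrate has its negative charge on O3.

On the product side, O5 is bonded to C4 in an ester, the former H5 is bonded to O3 in isobutyric acid, and N8 is the neutral nitrogen of a pyridine. So O5-C4 and H5-O3 form, while C4-N8 and O5-H5 break. The change drawn is an acyl transfer from an acyl pyridinium ion to an alcohol, with a carboxylate taking the proton.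

How high should the barrier be? The forecaster had the structures, the changing bonds, the method and what was asked, and no number. The forecaster expected the main penalty to come from the groups around O5 and the branched isopropyl group on C4. It thought the sulfone and the aryl ring would make O5 a poorer nucleophile and its proton more acidic. It expected the pyrrolidino group to make the pyridinium less electrophilic. It expected a tight ion pair in the gas phase and reasoned that the barrier would have to pay for part of that attraction. It thought the barrier should lie above that for a primary alcohol.

What should the transition state look like? The forecaster reasoned that a neutral pyridine would depart easily. It thought a true tetrahedral intermediate unlikely to persist. It concluded that C4-N8 should be clearly stretched at the saddle point. It expected O5-C4 to have come about as far and to stay long because of the groups around the tertiary oxygen.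

What does the calculation give for the energies? The measure is gas-phase electronic energy, from the minimum on the reactant side; in that minimum the molecules form one complex. The source of the energies and geometries is OrbMol v2, which is a neural network potential. The potential imitates ωB97M-V/def2-TZVPD. Each electronic energy holds a correction from a small network trained on like steps at the potential's target DFT level. The step as drawn has an energy of reaction of -6.2 kcal/mol, from start to end of the path, the products lying together as one complex. Its reactants face a 9.3 kcal/mol barrier. The blind forecast of 14.0 kcal/mol for the barrier lay 4.7 kcal/mol too high. One arrangement and conformer of the partners was followed, and a lower one may exist.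

How far have the bonds changed at the saddle point? The bond orders are of Wiberg's kind, from GFN2-xTB. Take the proton. For H5 on O5, the calculation gives O5-H5 at 1.01 Å at the reactant end of the path and O5-H5 measuring 1.55 Å at the saddle point. On the O3 side, the optimised structures show H5-O3 measuring 1.03 Å at the transition state and H5-O3 measuring 0.97 Å at the path's end. Beside these lengths stand an O5-H5 bond order of 0.12 at the saddle point and an H5-O3 bond order of 0.70.

What of the bond to the pyridine? The calculation assigns a C4-N8 bond order of 0.83. The optimised structures give C4-N8 at 1.46 Å at the reactant end and C4-N8 measuring 1.52 Å in the transition state. The forecast of 1.75 Å for C4-N8 turned out 0.23 Å too long.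

Now the ester linkage between the substrate and the acyl group. In the calculation it shows an O5-C4 length of 1.36 Å at the path's end. The computed saddle point carries an O5-C4 bond order of 0.33 in the transition structure, with O5-C4 at 2.03 Å at the saddle. The guess of 1.75 Å for O5-C4 ended up 0.28 Å too short. Zero-point energy is left out of the electronic energies, while a hydrogen moves in this step. The path ends with the pyridine off the carbon, and a shallow adduct in between cannot be ruled out at the reference level.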